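How high is the barrier of this step, if one saddle point can be quoted with several numbers?

Let us begin with the drawing: `C[C:8]([CH:9]=[CH2:6])=[CH2:5].C[C:2](C(=O)C(F)(F)F)=[CH2:3]>>C[C:8]1=[CH:9][CH2:6][CH2:3][C@@:2](C)(C(=O)C(F)(F)F)[CH2:5]1`. C2 carries a methyl group and the trifluoroacetyl group, and its double bond runs to the methylene end C3. In the other molecule, C8 carries a methyl group and is bonded to the methylene end C5 and to C9, whose double bond runs to the methylene end C6. The step drawn here, read from left to right, is a Diels-Alder reaction. C6-C3 and C5-C2 form, and a ring of six atoms closes. C9-C8 rises to a double bond, while C6-C9, C8-C5 and C3-C2 each drop to a single bond.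

The forecaster reasoned that the trifluoroacetyl group on C2 should make the encounter fairly easy. It expected the methyl group on C2 to work against that, with a quaternary centre to build there. It thought the orientation drawn here the less favourable one. The forecaster reasoned that turning two pi bonds into two sigma bonds should release energy, and that the quaternary centre and the lost conjugation of the carbonyl group should trim the gain.

To put a height on the climb, take one convention: unless something else is named, an energy here is an electronic energy at ωB97M-V/def2-TZVP on geometries from B3LYP-D3(BJ)/def2-SVP in the gas phase and a barrier is counted from the separated molecules. The calculation gives a 15.2 kcal/mol barrier at ωB97M-V/def2-TZVP//B3LYP-D3(BJ)/def2-SVP in the gas phase, in electronic energy, above the separated molecules. The blind forecast of 17.0 kcal/mol for the barrier in electronic energy above the separated molecules at ωB97M-V/def2-TZVP//B3LYP-D3(BJ)/def2-SVP in the gas phase lies 1.8 kcal/mol over the calculated value and counts as a hit.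

The separated molecules are one zero, and the complex of the two partners is another. From that complex, the count yields a 16.9 kcal/mol barrier at ωB97M-V/def2-TZVP//B3LYP-D3(BJ)/def2-SVP in the gas phase, in electronic energy, above the complex of the two partners. For the distance between these two zeros, counted from the complex of the two partners the barrier in electronic energy at B3LYP-D3(BJ)/def2-SVP in the gas phase is 4.3 kcal/mol higher than counted from the separated molecules. The depth of the complex is no sharp number here: in a double-zeta basis close partners borrow each other's basis functions, and that lowers both the complex and the transition state by a few kcal/mol against the separated molecules.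

Now keep the structures and change the method. Level after level on the same structures (the saddle point and the minima on both sides, from B3LYP-D3(BJ)/def2-SVP), the barrier in electronic energy above the separated molecules in the gas phase reads 6.4 kcal/mol at B3LYP-D3(BJ)/def2-SVP, 6.3 kcal/mol at B3LYP-D3(BJ)/6-31G(d), 10.0 kcal/mol at M06-2X/6-31G(d) and 15.2 kcal/mol at ωB97M-V/def2-TZVP. Take the two middle values in turn. With B3LYP-D3(BJ)/def2-SVP as the reference, B3LYP-D3(BJ)/6-31G(d)//B3LYP-D3(BJ)/def2-SVP moves the barrier, counted from the separated molecules, by no more than 0.1 kcal/mol, in electronic energy in the gas phase: the two values count as about the same. Next, with B3LYP-D3(BJ)/def2-SVP as the reference, M06-2X/6-31G(d)//B3LYP-D3(BJ)/def2-SVP gives a barrier, counted from the separated molecules, that is 3.6 kcal/mol higher, in electronic energy in the gas phase.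

Last comes a solvent around the same structures. Going from the gas phase to a conductor-like polarizable continuum model of toluene at B3LYP-D3(BJ)/def2-SVP, in electronic energy, moves the barrier, counted from the separated molecules, by 0.0 kcal/mol: the two values count as about the same, and going from the gas phase to the SMD (solvation model based on density) continuum model of toluene at B3LYP-D3(BJ)/def2-SVP, in electronic energy, moves the barrier, counted from the separated molecules, by 0.0 kcal/mol: the two values count as about the same. A second solvent goes through the same two models. Going from the gas phase to a conductor-like polarizable continuum model of acetonitrile at B3LYP-D3(BJ)/def2-SVP, in electronic energy, moves the barrier, counted from the separated molecules, by 0.2 kcal/mol: the two values count as about the same, and going from the gas phase to the SMD (solvation model based on density) continuum model of acetonitrile at B3LYP-D3(BJ)/def2-SVP, in electronic energy, moves the barrier, counted from the separated molecules, by 0.5 kcal/mol: the two values count as about the same.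

Where does the step lead? The path ends with a reaction energy of -37.1 kcal/mol at ωB97M-V/def2-TZVP//B3LYP-D3(BJ)/def2-SVP in the gas phase, in electronic energy, between the minima at the two ends of the path. The geometry's own method has a reaction energy of -33.9 kcal/mol at B3LYP-D3(BJ)/def2-SVP in the gas phase, in electronic energy, between the minima at the two ends of the path. The two sides also show a reaction energy of -45.2 kcal/mol at ωB97M-V/def2-TZVP//B3LYP-D3(BJ)/def2-SVP in the gas phase, in electronic energy, between the separate, relaxed molecules of the two sides. The blind forecast of -40.0 kcal/mol for the reaction energy in electronic energy between the separate, relaxed molecules of the two sides at ωB97M-V/def2-TZVP//B3LYP-D3(BJ)/def2-SVP in the gas phase lies 5.2 kcal/mol over the calculated value.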